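`N#CC[N:4]=[N+:5]=[N-:8].C/[CH:3]=[CH:9]/C>>C[C@H:3]1[N:4](CC#N)[N:5]=[N:8][C@@H:9]1C`

`N#CC[N:4]=[N+:5]=[N-:8].CO/[CH:9]=[CH:3]/C>>CO[C@H:9]1[N:8]=[N:5][N:4](CC#N)[C@@H:3]1C`

Each of the two reactions drawn here, read from left to right, is a 1,3-dipolar cycloaddition of an azide to an alkene.

The azide is the same molecule in both reactions: a chain of three nitrogen atoms, N4, N5 and N8, with a cyanomethyl group on N4. Its methylene carbon is bonded to N4 and carries the nitrile. N5 bears the formal positive charge and N8 the formal negative charge. The second molecule is in each case an open-chain alkene with a double bond between C3 and C9, one hydrogen on each of these carbons, a methyl group on C3, and its two substituents drawn trans across the double bond. In both reactions two bonds form, N4-C3 and N8-C9. C3-C9 drops to a single bond, and N4-N5 drops to a single bond. The one group that is changed sits directly on C9, an atom that gains a bond: it is a methyl group in the methyl member and a methoxy group, attached through its oxygen, in the methoxy member. Each product is a triazoline, a five-membered ring of N4, N5, N8, C9 and C3, with its double bond between N5 and N8.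

One set of geometries, from B3LYP-D3(BJ)/def2-SVP, serves both levels; either member's barrier starts from the separated molecules; gaps of 1.0 kcal/mol or less are left uncalled; all barriers here are electronic energies in the gas phase.

The methyl member comes to a barrier of 21.4 kcal/mol at M06-2X/def2-TZVP, the methoxy member to one of 24.5 kcal/mol; the methyl member's is the lower by 3.1 kcal/mol.

For the methyl member the barrier at ωB97M-V/def2-TZVP is 19.0 kcal/mol, for the methoxy member it is 21.8 kcal/mol; between the two lies a gap of 2.8 kcal/mol, the methyl member being the lower.

The barriers move by -2.4 kcal/mol for the methyl member and by -2.7 kcal/mol for the methoxy member between M06-2X/def2-TZVP and ωB97M-V/def2-TZVP; taken as the methoxy member's barrier less the methyl member's, the gap is +3.1 kcal/mol at M06-2X/def2-TZVP and +2.8 kcal/mol at ωB97M-V/def2-TZVP, a move of 0.3 kcal/mol.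

Over 490 counted pairs, made of 505 reactions of this class, a single barrier moves by a median of 2.3 kcal/mol, the gap of a pair by a median of 0.2 kcal/mol, signs left aside; eight of ten gaps stay within 0.4 kcal/mol; of the 271 pairs whose gap is called at M06-2X/def2-TZVP, the order at ωB97M-V/def2-TZVP is the same in 256, the reverse in none and too close to call in 15; this pair is among those counted.

With a further pair of the class in view, the estimate of the gap at ωB97M-V/def2-TZVP is the gap at M06-2X/def2-TZVP, to within 0.4 kcal/mol in eight cases of ten; a barrier by itself moves by 2.3 kcal/mol in the median, at least twice as far as a gap (0.2 kcal/mol); none of these numbers says how accurate either level is.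

For this pair the gap's move is 0.3 kcal/mol: within the 0.4 kcal/mol that covers eight cases of ten; and the order stands: the lower barrier is the methyl member's at M06-2X/def2-TZVP and at ωB97M-V/def2-TZVP.

How often such an estimate holds was counted on some computed cases of the class; for further cases it may hold less often.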